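Which bonds have to be made and which broken in `C[C:6]1=[N+:8]([O-:2])CCC1.C[N:1]=[CH2:9]>>C[C@:6]12CCC[N:8]1[O:2][CH2:9][N:1]2C`?

The step drawn here, read from left to right, is a 1,3-dipolar cycloaddition of a nitrone to an imine.

What is new in the product? Two bonds form, and each links the two molecules. C6-N1 forms between a carbon of the nitrone and the nitrogen of the imine. O2-C9 forms between the oxygen of the nitrone and the carbon of the imine.

What becomes of the bonds already there? C6-N8 drops to a single bond, and N1-C9 drops to a single bond. The atoms of each pair stay joined in the product, and no bond breaks as drawn. N8-O2 is drawn single on both sides of the arrow. The formal charges go: the nitrone `C[C:6]1=[N+:8]([O-:2])CCC1` carries plus on N8 and minus on O2, and the product carries none.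

What does the nitrone look like around its reacting atoms? C6 and N8 both belong to a ring of five atoms, closed by three methylene carbons. C6 bears a methyl group and is bonded to one of those methylene carbons. N8 is bonded to the methylene carbon at the other end of that chain, and it bears O2, which has no further substituent.

And the imine `[CH2:9]=[N:1]C`? It is a small open chain. N1 bears a methyl group, and C9 is a plain methylene end with two hydrogens and no other substituent.

What does the product `C[N:1]1[CH2:9][O:2][N:8]2CCC[C@:6]12C` look like? It has two five-membered rings that share the C6-N8 bond. One is the ring of the nitrone. The other runs through C6, N8, O2, C9 and N1. C6 now has four neighbours other than hydrogen: the methyl group, a ring methylene carbon, N8 and N1, and it is drawn with a defined configuration. N1 keeps its methyl group, and C9 is a methylene carbon joined to O2 and N1.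

How are the reacting atoms arranged on the way? At the saddle point they form a ring of five atoms: C6, N8, O2, C9 and N1, and the transition state is endo.

Counted from the complex of the two partners, the energies are electronic, at B3LYP-D3(BJ)/def2-SVP in the gas phase; how far a bond has come is measured by the share made of its change in Wiberg bond order from end to end of the path. 16.8 kcal/mol is the barrier, -8.4 kcal/mol the reaction energy. The saddle point has C6-N1 at 1.97 Å (bond order 0.45) and O2-C9 at 1.98 Å (bond order 0.44).

45%: so far, on the mean, the two forming bonds have come at the saddle point; over 39 steps of the class, computed alike, the median is 44%, and the middle eight tenths run from 39% to 47%: this step lies inside that span. Cut in two at their median reaction energy, -12.6 kcal/mol, these steps part so: the more downhill half has its saddle points at a median of 43%, the other half at 46%: in this class the bonds have come less far at the saddle points of the more downhill steps; this step is of the less downhill half. Its class beside two others computed alike, in the order of their median reaction energies; each gives that median and the median of how far the bonds have come at the saddle points: a Curtius rearrangement, 205 steps: -47.6 kcal/mol, 34%; this step's class, 39 steps: -12.6 kcal/mol, 44%; a Nazarov cyclisation, 48 steps: -4.2 kcal/mol, 43%. A next step of this step's class has 5 points to allow for around the class's median: eight of ten or more of its steps keep within that; less far the more downhill that next step is. At the more reliable ωB97M-V/def2-TZVP the median reaction energy for the Curtius rearrangement would be about -56 kcal/mol in place of -47.6 kcal/mol.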